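Groups first, straight off the drawing: `[C@H]12CC(=C(C(=O)[O-])N1C(=O)[C@@H]2[C@@H](C)O)c1ccc(cc1)C[n+]1ccc(N2CCCC2)[cH:7][cH:8]1.F[C:9](F)F>>O=C(C1N2[C@@H]([C@@H]([C@H](O)C)C2=O)CC=1c1ccc(cc1)C[N+]1C=C[C](N2CCCC2)[C@H:7]([C:9](F)(F)F)[CH:8]=1)[O-]`. C7 is a carbon of the cationic ring. One neighbour of C7 is the ring carbon that carries the pyrrolidine nitrogen. Its other neighbour is C8, and C8 is bonded to the positively charged ring nitrogen. That nitrogen carries a methylene link to a benzene ring. C9 is the radical carbon, and it bears three fluorine atoms.

Now the bonds. C7-C9 forms, and nothing breaks. C8-C7 drops to a single bond. In the product C8 is doubly bonded to the ring nitrogen. C7 bears a hydrogen and the trifluoromethyl group. The unpaired electron sits on the carbon that carries the pyrrolidine nitrogen.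

In kind, the step is an addition of a small carbon radical to a carbon of a six-membered aromatic ring.

Next, what should the structures allow? The forecaster pictured the trifluoromethyl radical as strongly electrophilic. The forecaster argued that the pyrrolidine donor pushed electron density onto C7. It expected a clearly exergonic addition. It thought that almost all of the free energy barrier would come from the entropy lost when two species became one. The forecaster reasoned that an exothermic step meant an early transition state. It expected the forming C7-C9 bond to be long there, well above a normal single bond.

I check the geometry before anything else. The computed structure has C7-C9 of length 2.30 Å in the transition state. The guess of 2.35 Å for C7-C9 ended up 0.05 Å too long. I look at the ring bond too. The calculation yields C8-C7 at 1.36 Å at the reactant end, C8-C7 at 1.38 Å in the transition state and C8-C7 at 1.49 Å at the end of the path.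

Now the height. Values are gas-phase free energy (298 K, 1 atm, low modes after Grimme), counted from the separate molecules. The source of energies and geometries is OrbMol v2 (a neural network potential). I write down one number for this step: a barrier that comes to 33.4 kcal/mol. The blind guess of 9.5 kcal/mol for the barrier turned out 23.9 kcal/mol too low. One thing remains, the balance of the two sides, and there I find a reaction energy of 12.6 kcal/mol between the separate, relaxed molecules of the two sides. At this level the step is endergonic, so the guess of a clearly exergonic addition did not hold. The path was followed from a single starting conformer. The potential stands in for ωB97M-V in def2-TZVPD. The energy of the separated reactants was raised by four tenths of a kcal/mol, a correction fitted to DFT on steps of this kind.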